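`C[C:7]1(C)[NH:1][C:3](=O)[C@@H:9]1O`

Let us take one step apart. Which bonds have to be made and broken among C7, N1, C3 and C9 in `C[C:7]1(C)[NH:1][C:3](=O)[C@@H:9]1O>>C[C:7](C)=[CH:9]O.O=[C:3]=[NH:1]`? By its class are meant the steps of two public data sets, computed anew, that share its pattern of bonds formed, broken and changed in order between the same elements. Start with the reactant, `C[C:7]1(C)[NH:1][C:3](=O)[C@@H:9]1O`. What do you see? You see a four-membered ring, a beta-lactam, in which N1 is bonded to C3 and to C7, and C9 links C3 to C7. What sits on each ring atom? N1 carries one hydrogen. C3 is the carbonyl carbon of the lactam, with its oxygen doubly bonded. C9 carries a hydroxyl group and one hydrogen, and it is the one stereocentre of the molecule. C7 carries two methyl groups and no hydrogen.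

Now go round the ring and read off the changes. Two ring bonds share no atom with each other, and these are the ones that go: C9-C3 breaks and C7-N1 breaks. What about the other two ring bonds? C7-C9 rises to a double bond, and N1-C3 rises to a double bond. No bond forms between atoms that start apart. At the saddle point the reacting atoms form a ring of four atoms.

What comes out? You get two molecules. One is the enol `C[C:7](C)=[CH:9]O`, where C7 now bears its two methyl groups and C9 bears the hydroxyl group and one hydrogen, with the stereocentre gone. The other is isocyanic acid, `[NH:1]=[C:3]=O`, where C3 now bears only N1 and its oxygen, and N1 bears its hydrogen.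

Both barriers are electronic energies in the gas phase, counted from the minimum at the reactant end of the path, on geometries from B3LYP-D3(BJ)/def2-SVP. The barrier of this step: 48.2 kcal/mol at M06-2X/def2-TZVP; 47.5 kcal/mol at ωB97M-V/def2-TZVP; the move, -0.7 kcal/mol. Eight of ten of the 85 steps of its class computed alike show a move between -0.3 kcal/mol and +1.7 kcal/mol, with a median of +0.6 kcal/mol: this step lies under the lower end of that span. The barrier at M06-2X/def2-TZVP with the class's median added came within 1.1 kcal/mol of the barrier at ωB97M-V/def2-TZVP in eight of ten or more of these steps: allow for as much on a next step of the class. For this step the sum did not come within the allowance: 48.8 kcal/mol, 1.3 kcal/mol from its barrier at ωB97M-V/def2-TZVP; with nothing added the two barriers lie 0.7 kcal/mol apart; this step is one of the 85 steps counted.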